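`CC[C:8]#[N+:6][N-:1]C.C=[C:5]=[CH2:7]`

Five atoms make up the ring in which the bonds change at the saddle point: N1, N6 and C8 of `CC[C:8]#[N+:6][N-:1]C`, and C5 and C7 of `C=[C:5]=[CH2:7]`. N1 carries a methyl group and the formal negative charge, N6 the formal positive charge, and C8 bears the ethyl group. C5 is the middle carbon of the three-carbon chain and C7 one of its methylene ends.

What has to happen to reach `C=[C:5]1[C:8](CC)=[N:6][N:1](C)[CH2:7]1`? C8-C5 forms and N1-C7 forms. C8-N6, drawn triple in the reactant, is a double bond in the product, and C5-C7 drops to a single bond. The other methylene end stays doubly bonded to C5, outside the new ring.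

At which level were the structures found, and how are the energies counted? For everything below, the level is B3LYP-D3(BJ)/def2-SVP in the gas phase and the energies are given in electronic energy, unless something else is named; a barrier is counted from the separated molecules. The saddle point and the minima on both sides were optimised there, and each further level is a single point on those structures.

How far does the barrier differ once the level is changed? Start with the dispersion term alone: at B3LYP-D3(BJ)/def2-SVP, in electronic energy, the D3(BJ) dispersion term lowers the barrier, counted from the separated molecules, by 6.2 kcal/mol.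

What does the next level in line do? In the calculation, going from B3LYP-D3(BJ)/def2-SVP to PBE0-D3(BJ)/def2-TZVP//B3LYP-D3(BJ)/def2-SVP, in electronic energy in the gas phase, raises the barrier, counted from the separated molecules, by 1.6 kcal/mol.

And the two range-separated levels? For one of them, going from B3LYP-D3(BJ)/def2-SVP to ωB97M-V/def2-TZVP//B3LYP-D3(BJ)/def2-SVP, in electronic energy in the gas phase, raises the barrier, counted from the separated molecules, by 3.5 kcal/mol. For the other, going from B3LYP-D3(BJ)/def2-SVP to ωB97X-D/6-311+G(d,p)//B3LYP-D3(BJ)/def2-SVP, in electronic energy in the gas phase, raises the barrier, counted from the separated molecules, by 3.7 kcal/mol.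

How high, then, is the barrier itself at each level? Computed on the same set of optimised structures, the barrier in electronic energy above the separated molecules in the gas phase, always with the saddle point and the minima on both sides as optimised at B3LYP-D3(BJ)/def2-SVP, comes to 4.6 kcal/mol at B3LYP-D3(BJ)/def2-SVP, 10.9 kcal/mol at B3LYP/def2-SVP, 6.3 kcal/mol at PBE0-D3(BJ)/def2-TZVP, 8.2 kcal/mol at ωB97M-V/def2-TZVP and 8.3 kcal/mol at ωB97X-D/6-311+G(d,p).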